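I start with the drawing: `O=[S:4]1(=O)[CH2:10][CH:6]=[CH:1][CH:3]=[C:7](c2c(F)c(F)c(F)c(F)c2F)[CH2:5]1>>O=[S:4]=O.Fc1c(F)c(F)c([C:7](/[CH:3]=[CH:1]\[CH:6]=[CH2:10])=[CH2:5])c(F)c1F`. S4 sits in a seven-membered ring and carries two oxygens. Its two ring neighbours are the methylene carbons C10 and C5. C10 is bonded to C6, one end of the C6-C1 double bond. C5 is bonded to C7, which carries the pentafluorophenyl group and the double bond to C3.

The step drawn here, read from left to right, is a cheletropic loss of sulfur dioxide from a 2,7-dihydrothiepine 1,1-dioxide to a hexa-1,3,5-triene whose middle double bond is cis along the chain.

I count the changes. Two bonds break, C10-S4 and C5-S4. S4 leaves with both its oxygens. C10-C6 rises to a double bond. C1-C3 rises to a double bond. C7-C5 rises to a double bond. C6-C1 drops to a single bond, and C3-C7 drops to a single bond. The open chain then runs C5, C7, C3, C1, C6, C10.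

Now two questions. How high is the saddle point between these sides? How far does that number differ from level to level?

The saddle point and the minima on both sides were optimised at B3LYP-D3(BJ)/def2-SVP in the gas phase. I hold those structures fixed, and every other level is a single point on them. What follows is electronic energy at B3LYP-D3(BJ)/def2-SVP in the gas phase wherever nothing else is named, with each barrier counted from the reactant at its lowest located minimum. The calculation finds a barrier in electronic energy above the reactant at its lowest located minimum at B3LYP-D3(BJ)/def2-SVP in the gas phase that comes to 20.1 kcal/mol.

Next I change the basis set and keep the functional. That single point yields a barrier in electronic energy above the reactant at its lowest located minimum at B3LYP-D3(BJ)/def2-TZVP//B3LYP-D3(BJ)/def2-SVP in the gas phase that comes to 25.4 kcal/mol.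

Then I change the functional and keep the original basis set. This single point carries a barrier in electronic energy above the reactant at its lowest located minimum at PBE0-D3(BJ)/def2-SVP//B3LYP-D3(BJ)/def2-SVP in the gas phase that comes to 28.6 kcal/mol.

Now the two sides of the reaction, in the same sequence. I begin with a reaction energy of 15.0 kcal/mol in electronic energy between the separate, relaxed molecules of the two sides at B3LYP-D3(BJ)/def2-SVP in the gas phase. The change of basis set brings a reaction energy of 17.7 kcal/mol in electronic energy between the separate, relaxed molecules of the two sides at B3LYP-D3(BJ)/def2-TZVP//B3LYP-D3(BJ)/def2-SVP in the gas phase. The change of functional brings a reaction energy of 26.0 kcal/mol in electronic energy between the separate, relaxed molecules of the two sides at PBE0-D3(BJ)/def2-SVP//B3LYP-D3(BJ)/def2-SVP in the gas phase.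

I go back to the saddle point and write down each shift, basis set to begin with. For that single point, set against B3LYP-D3(BJ)/def2-SVP, B3LYP-D3(BJ)/def2-TZVP//B3LYP-D3(BJ)/def2-SVP raises the barrier, counted from the reactant at its lowest located minimum, by 5.3 kcal/mol, both in electronic energy in the gas phase. For the other functional, set against B3LYP-D3(BJ)/def2-SVP, PBE0-D3(BJ)/def2-SVP//B3LYP-D3(BJ)/def2-SVP raises the barrier, counted from the reactant at its lowest located minimum, by 8.5 kcal/mol, both in electronic energy in the gas phase. Outside that comparison, ωB97M-V/def2-TZVP, which benchmarks usually find more accurate, gives this step a barrier of 37.0 kcal/mol and a reaction energy of +22.1 kcal/mol on the same geometries.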